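There are two ends on each partner here: which end goes to which, and how high is the barrier each way?

Let us begin with the drawings and take it slowly. In the nitrile oxide `FC(F)(F)[C:8]#[N+:2][O-:3]` the trifluoromethyl group sits on C8, N2 stands next to C8, and O3 is the terminal atom with the formal negative charge. In the alkene `COC(=O)[CH:1]=[C:6](C)C` the double bond joins C1 and C6. C1 bears the methoxycarbonyl group and one hydrogen, while C6 bears two methyl groups and no hydrogen.

Each end of the dipole can meet each end of the double bond, and that gives a fork with two branches. On the methoxycarbonyl-bearing carbon at oxygen path, drawn as `FC(F)(F)[C:8]#[N+:2][O-:3].COC(=O)[CH:1]=[C:6](C)C>>COC(=O)[C@H:1]1[O:3][N:2]=[C:8](C(F)(F)F)[C:6]1(C)C`, C8-C6 and O3-C1 form. On the methoxycarbonyl-bearing carbon at carbon path, drawn as `FC(F)(F)[C:8]#[N+:2][O-:3].COC(=O)[CH:1]=[C:6](C)C>>COC(=O)[C@H:1]1[C:8](C(F)(F)F)=[N:2][O:3][C:6]1(C)C`, C8-C1 and O3-C6 form. The names tell you what the ester-bearing carbon C1 ends up bonded to. Either way the product holds a ring of five atoms, C1-C6 drops to a single bond, and N2-C8 drops from a triple to a double bond.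

From the structures alone the forecaster reasoned that the slender O3 should bond to C6. It argued that joining C8 to C6 would place two heavily substituted carbons next to each other and raise the barrier. The forecaster expected that O3 would act as the nucleophilic end and seek C6, the carbon remote from the ester. The forecaster reasoned that the electrophilic C8 should bond to C1, where the ester could take up negative character. The forecaster expected that the methoxycarbonyl-bearing carbon at carbon path would have the lower barrier, and it guessed a size for the gap.

What follows is electronic energy at ωB97M-V/def2-TZVP on geometries from B3LYP-D3(BJ)/def2-SVP in the gas phase, with each barrier counted from the separated molecules, wherever nothing else is named. The blind forecast that the methoxycarbonyl-bearing carbon at carbon path would have the lower barrier holds: the barrier in electronic energy above the separated molecules at ωB97M-V/def2-TZVP//B3LYP-D3(BJ)/def2-SVP in the gas phase on the methoxycarbonyl-bearing carbon at oxygen path, 14.4 kcal/mol, is higher than that on the methoxycarbonyl-bearing carbon at carbon path, 10.5 kcal/mol. As for the size of the separation, the blind forecast of 3.0 kcal/mol for the gap by which the methoxycarbonyl-bearing carbon at carbon path would lie below the other, both barriers taken in electronic energy above the separated molecules at ωB97M-V/def2-TZVP//B3LYP-D3(BJ)/def2-SVP in the gas phase, came out 0.9 kcal/mol too small, which counts as a hit.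

Now let us walk up to each saddle point in turn. Bonds can be followed by length and by order, and by bond order is meant the Wiberg bond order in the IAO basis, at B3LYP-D3(BJ)/def2-SVP. Take the path that joins C8 to C6 and O3 to C1. Its optimised structure has C8-C6 at 2.18 Å and O3-C1 at 2.38 Å at the transition state of the methoxycarbonyl-bearing carbon at oxygen path. In terms of bond order, C8-C6 stands at 33% of its change in bond order, and O3-C1 stands at 22% of its change in bond order.

Turn now to the path that joins C8 to C1 and O3 to C6. Here the saddle point has C8-C1 at 2.23 Å and O3-C6 at 2.40 Å at the transition state of the methoxycarbonyl-bearing carbon at carbon path. Read by bond order, C8-C1 stands at 28% of its change in bond order, and O3-C6 stands at 21% of its change in bond order. Both transition states have the ester carbonyl group s-cis to the reacting C1-C6 double bond, with the reacting atoms in a ring of five.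

Now set the two paths side by side. Of the two, the methoxycarbonyl-bearing carbon at carbon path is favoured over the methoxycarbonyl-bearing carbon at oxygen path, of the paths computed. In numbers, the barrier in electronic energy above the separated molecules at ωB97M-V/def2-TZVP//B3LYP-D3(BJ)/def2-SVP in the gas phase of the methoxycarbonyl-bearing carbon at carbon path lies 3.9 kcal/mol below that of the methoxycarbonyl-bearing carbon at oxygen path.

Where do the saddle points stand between reactants and products? In the calculation, the transition state is early in both paths.

And what about the products themselves? For these two rings, the reaction energy in electronic energy between the separate, relaxed molecules of the two sides at ωB97M-V/def2-TZVP//B3LYP-D3(BJ)/def2-SVP in the gas phase on the methoxycarbonyl-bearing carbon at carbon path, -55.4 kcal/mol, is lower than that on the methoxycarbonyl-bearing carbon at oxygen path, -50.6 kcal/mol.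

One pair of barriers remains, read at the level used for the geometries: the barrier in electronic energy above the separated molecules at B3LYP-D3(BJ)/def2-SVP in the gas phase on the methoxycarbonyl-bearing carbon at oxygen path, 8.9 kcal/mol, is higher than that on the methoxycarbonyl-bearing carbon at carbon path, 5.3 kcal/mol.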